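The bonds to be made and broken can be read from the labelled reaction: `Fc1ccc([C:8]#[N+:9][O-:1])cc1.C[C:4]#[C:6]CO>>C[c:4]1[o:1][n:9][c:8](-c2ccc(F)cc2)[c:6]1CO`. As drawn, from left to right, this step is a 1,3-dipolar cycloaddition of a nitrile oxide to an alkyne. Two bonds form, C8-C6 and O1-C4. No pair of atoms bonded in the reactants comes apart, so the list of broken bonds is empty, and the remaining changes lie in bonds that persist with a new bond order. C8-N9 is drawn as a triple bond in the nitrile oxide and goes down in bond order as it becomes a ring bond of the product. C6-C4 is drawn as a triple bond in the alkyne and goes down in bond order in the same way. N9-O1 joins the same two atoms on both sides of the arrow, and the drawn structures alone give it no visible change.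

The first reactant, `Fc1ccc([C:8]#[N+:9][O-:1])cc1`, contains the linear chain C8, N9, O1, with a formal positive charge on N9 and a formal negative charge on O1. Its carbon end, C8, carries a benzene ring, and that ring bears a fluorine atom at the position opposite C8. N9 and O1 carry no further group. The second reactant, `C[C:4]#[C:6]CO`, is an internal alkyne. Its carbon C4 carries a methyl group, and its carbon C6 carries a hydroxymethyl group, whose hydroxyl oxygen stands one carbon away from C6. Neither alkyne carbon bears hydrogen, and C8 bears none either, so each of the three reacting carbons carries exactly one substituent.

The product, `C[c:4]1[o:1][n:9][c:8](-c2ccc(F)cc2)[c:6]1CO`, is an isoxazole. Its five-membered ring runs C4, O1, N9, C8, C6 and returns to C4. The drawn pairing joins the aryl-bearing carbon C8 to the hydroxymethyl-bearing carbon C6, and joins the oxygen O1 to the methyl-bearing carbon C4. The three substituents stay on their carbons, which places the methyl group on the ring carbon next to O1, the aryl group on the ring carbon next to N9, and the hydroxymethyl group on the ring carbon between them. At the saddle point the reacting atoms form a ring of five atoms: C8, N9, O1, C4 and C6.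

Energies are electronic, at B3LYP-D3(BJ)/def2-SVP in the gas phase, counted from the complex of the two partners; how far a bond has come means the share made of its change in Wiberg bond order between the path's two ends. The step has a barrier of 18.2 kcal/mol and a reaction energy of -73.8 kcal/mol. The saddle point in numbers: C8-C6 2.24 Å (bond order 0.25) and O1-C4 2.32 Å (bond order 0.19). At the saddle point the two forming bonds have come 19% of their way on the mean; its class, 118 steps computed alike, has a median of 18%, with eight of ten from 16% to 20%: this step lies at the upper edge of that span. Cut in two at their median reaction energy, -76.2 kcal/mol, these steps part so: the more downhill half has its saddle points at a median of 17%, the other half at 19%: in this class the bonds have come less far at the saddle points of the more downhill steps; this step is of the less downhill half. Three classes, computed alike and ordered by their median reaction energies, each with that median and, behind it, the median of how far the bonds have come at its saddle points: this step's own class, 118 steps: -76.2 kcal/mol, 18%; 45 steps of the kind a 1,3-dipolar cycloaddition of an azimine to an alkene: -26.9 kcal/mol, 39%; 143 steps of the kind a [2+2] cycloreversion of a beta-lactone to a ketene and a carbonyl compound: +25.4 kcal/mol, 62%.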